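How high is the barrier in front of the single new bond in this drawing? Let us put the step on the board: `c1c(OC)cc2CCN([C@@H](C(N(c3[c:9]c(c(c(c3)F)C(C)(C)C)F)C[CH:4]=[CH2:5])=O)c2c1)C(CCCC(O)=O)=O>>OC(=O)CCCC(N1[C@@H](C(=O)N2c3cc(c(c([c:9]3[CH2:5][CH:4]C2)F)C(C)(C)C)F)c2ccc(cc2CC1)OC)=O`

In kind, the step is a closure of a six-membered ring by an aryl radical onto an allyl group.

We read the left side with care. C9 is the radical carbon of the benzene ring, and it bears no hydrogen. Its two ring neighbours are the carbon carrying the amide nitrogen and a carbon carrying fluorine. That same nitrogen carries the allyl group: a methylene, then C4, then C5, with C4 and C5 joined by the double bond. C5 is the terminal methylene of that group. Comparing the two sides, C5-C9 forms, C5-C4 turns into a single bond, and the radical centre sits on C4 in the product. Nothing is drawn as breaking.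

Two questions for the geometry: how close are C9 and C5 in the transition structure, and how does the double bond look there? The allyl double bond shows C5-C4 measuring 1.32 Å at the path's reactant end. The optimised structure has C5-C9 of length 2.43 Å in the transition state, beside C5-C4 of length 1.34 Å in the transition state. In the new ring we find a C5-C9 length of 1.50 Å in the path's last minimum and C5-C4 at 1.49 Å at the product end.

Energies come next, and we fix the setting: gas-phase free energy (Grimme's treatment of low modes, at 298 K and 1 atm), with barriers measured from the minimum at the start of the path. Energies and structures were computed with OrbMol v2 (a neural network potential). How high, then, is the climb? The computation finds a 3.8 kcal/mol barrier. And where does the step land? The closure carries a reaction energy that comes to -40.2 kcal/mol between the path's two minima. A single initial conformer lies behind the barrier. The potential was built to copy ωB97M-V with def2-TZVPD.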